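`C/[N+:1]([CH2-:6])=[CH:9]/C#N.NC(=O)[CH:2]=[CH2:7]`

The bonds to be made, C9-C2 and C6-C7, are read from the step as drawn: `C/[N+:1]([CH2-:6])=[CH:9]/C#N.NC(=O)[CH:2]=[CH2:7]>>C[N:1]1[CH2:6][CH2:7][C@@H:2](C(N)=O)[C@H:9]1C#N`. The step drawn here, read from left to right, is a 1,3-dipolar cycloaddition of an azomethine ylide to an alkene.

On the left stand two molecules. The first, `[CH2-:6]/[N+:1](C)=[CH:9]\C#N`, is the ylide: N1 carries a formal positive charge, a methyl group, a single bond to C6 and a double bond to C9. C6 is a methylene carbon with a formal negative charge, and C9 bears one hydrogen and a cyano group. The second, `[CH2:7]=[CH:2]C(N)=O`, is the alkene: C7 is a terminal methylene carbon, double-bonded to C2, and C2 bears one hydrogen and a carbamoyl group. On the right stands one molecule, `C[N:1]1[CH2:6][CH2:7][C@@H:2](C(N)=O)[C@H:9]1C#N`, a neutral five-membered ring. Its ring atoms are N1, C6, C7, C2 and C9. The new bond C9-C2 joins the carbon with the cyano group to the carbon with the carbamoyl group, and the new bond C6-C7 joins the two methylene carbons. No single bond of the two reactants is gone in the product. C2-C7 drops to a single bond, and the double bond at N1 is also single in the product. The formal charges on N1 and C6 are gone. C2 and C9 are stereocentres, with the configurations given in the drawing of the product.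

A reaction energy is the difference between the separate, relaxed molecules of the two sides; only the level of the energy changes: the geometries are those of B3LYP-D3(BJ)/def2-SVP; all energies are electronic energies in the gas phase. This step's reaction energy is -59.5 kcal/mol at M06-2X/def2-TZVP and -63.8 kcal/mol at ωB97M-V/def2-TZVP: a shift of -4.3 kcal/mol. Over 449 counted steps of this class, shifts run from -5.3 kcal/mol to -3.6 kcal/mol in eight cases of ten, with a median of -4.5 kcal/mol; this step is among those counted and lies inside that span. With a further step of this class in hand, take 4.5 kcal/mol off its reaction energy at M06-2X/def2-TZVP to estimate the one at ωB97M-V/def2-TZVP, with a margin of 0.9 kcal/mol (how far the span above reaches from its median); that margin is on the change of level alone. Worked on this step, -59.5 kcal/mol less 4.5 kcal/mol makes -64.0 kcal/mol, where ωB97M-V/def2-TZVP gives -63.8 kcal/mol; 0.2 kcal/mol apart, inside the margin.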